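A: How high is the barrier for this step?

B: Start from the drawing, an iron hydride complex beside a chlorothiophene ketone.

`Clc1ccc([C:9](C(Cn2ccnc2)Cn2ccnc2)=[O:5])s1.[FeH2:3]<-1<-2(<-[C-]#[O+])<-[P:1](C)(C)CC[NH:4]1CC[P:8]2(C)C>>[FeH+:3]<-1<-2(<-[NH:4](CC[P:8]1(C)C)CC[P:1]2(C)C)<-[C-]#[O+].Clc1ccc([C@@H:9](C(Cn2ccnc2)Cn2ccnc2)[O-:5])s1`

Both energies and geometries were taken from OrbMol v2, a neural network potential.

A: What sits on the metal?

B: The ligands on Fe3 at the start include carbon monoxide and an amine pincer with two dimethylphosphino arms. Fe3 also holds H3a and H3b, and N4 carries H4.

A: And the organic partner?

B: C9 carries O5, the chlorothiophene ring, and a carbon with two imidazole arms.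

A: Which atoms take part?

B: As drawn, C9-H3a forms while Fe3-H3a breaks. As drawn, the step is a hydride transfer from iron to a carbonyl carbon, which gives an ion pair.

A: Does the drawing tell us how the partners meet?

B: The two molecules lie together as one complex at the start.

A: And the spin state?

B: The complex was taken as a singlet throughout.

A: What becomes of H4 and H3a?

B: H4 stays on N4, and at the end it holds O5 in an ion pair, and its own move was not followed. At the end H3a still bridges to Fe3, though the drawing shows no bond.

A: What about distances in the first minimum and the second minimum?

B: No bond lengths are given for the start and the end, as too few were checked.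

A: Then take the point between them.

B: C9-H3a is 1.75 Å at the saddle, and Fe3-H3a is 1.63 Å at the saddle. O5···H4 reads 1.93 Å in the transition state, and N4-H4 stands at 1.02 Å at the saddle point. O5-C9 measures 1.24 Å in the transition structure. At the transition state Fe3-H3b comes to 1.55 Å. Fe3-N4 reads 2.07 Å in the transition structure, and Fe3-P1 comes to 2.20 Å at the saddle. At the transition state Fe3-P8 is 2.17 Å.

A: Now the energies.

B: OrbMol v2 approximates ωB97M-V/def2-TZVPD; a small network taught at that level on like steps corrected the electronic energies.

A: Back to my question: how high is it?

B: Counting starts at the starting form, in gas-phase electronic energy. This step has a barrier that comes to 1.6 kcal/mol. The start is one located arrangement of the partners, in one conformer, which need not be the lowest.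

A: And the end of the step?

B: The end lies 7.1 kcal/mol below the start, which leaves an activation barrier of 8.7 kcal/mol for the way back.

A: How much weight can these figures carry?

B: One barrier of the step, forward or back, is near the method's error. Electronic energies contain no zero-point energy, and a hydrogen moves in this step.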